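The forecaster thought of a ketene meeting an aldehyde carbonyl, with a lactone at the end of the road. Let us write the two molecules on the board and take our time over them: partner A is `O=[C:2]=[CH:6]Br`, which bears C2 and C6, and partner B is `CC(C)OC[CH:1]=[O:8]`, which bears C1 and O8. Look at what we have drawn. C2 is bonded to an oxygen and to C6, and C6 carries the bromine and one hydrogen. On the other side, C1 is the aldehyde carbon, double-bonded to O8, and it carries the chain with the isopropyl ether. The product as drawn holds a four-membered ring with a carbonyl group in it, and the bromine stays on a ring carbon. Reading across the arrow, C6-C1 is a new bond and C2-O8 is a new bond. C6-C2 drops to a single bond. C1-O8 drops to a single bond.

So what would somebody make of this with no computer at hand? The forecaster reasoned that the aldehyde oxygen would attack C2. The forecaster pictured C2 as the electrophilic centre of the pair, well exposed to that attack. The bond between C6 and C1 should lag far behind, on a highly asynchronous path. The bromine on C6 should make the ketene more electrophilic. It should also take up the negative charge gathering at C6, and so it should lower the climb. The forecaster judged the barrier from that picture, for two molecules meeting with no catalyst. For the geometry, the forecaster argued that C2-O8 should be the shorter contact, since that interaction should drive the whole process. C6-C1 should be the longer contact by a wide margin, since that bond should trail. The forecaster expected an early transition state, since one bond should be partly formed and the other should be barely begun. The energy released in forming the lactone should also place the saddle before the midpoint of the geometric change.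

Now we turn to the calculation, and we fix our convention on the board. What follows is electronic energy at ωB97M-V/def2-TZVP on geometries from B3LYP-D3(BJ)/def2-SVP in the gas phase wherever nothing else is named, with each barrier counted from the separated molecules. Before the climb itself, we ask what lies at the far end of the path. The overall change carries a reaction energy of -39.9 kcal/mol in electronic energy between the separate, relaxed molecules of the two sides at ωB97M-V/def2-TZVP//B3LYP-D3(BJ)/def2-SVP in the gas phase.

How is the climb built from the two partners? The 19.0 kcal/mol of electronic energy to distort partner A, the 5.4 kcal/mol of electronic energy to distort partner B and the electronic interaction energy of -11.7 kcal/mol between them add up to the barrier of 12.7 kcal/mol in electronic energy above the separated molecules at B3LYP-D3(BJ)/def2-SVP in the gas phase. The electronic distortion energy of partner B at B3LYP-D3(BJ)/def2-SVP in the gas phase, 5.4 kcal/mol, is smaller than that of partner A, 19.0 kcal/mol. Our reference figure for the climb is a 16.7 kcal/mol barrier in electronic energy above the separated molecules at ωB97M-V/def2-TZVP//B3LYP-D3(BJ)/def2-SVP in the gas phase. The blind forecast of 22.0 kcal/mol for the barrier in electronic energy above the separated molecules at ωB97M-V/def2-TZVP//B3LYP-D3(BJ)/def2-SVP in the gas phase lies 5.3 kcal/mol over the calculated value.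

Now the geometry, one contact at a time. For the carbon-carbon contact the ring has C6-C1 measuring 1.54 Å at the product end of the path, while the optimised structure of the saddle has C6-C1 measuring 2.33 Å at the transition state. The forecast of 2.55 Å for C6-C1 is 0.22 Å longer than the calculated value.

The carbon-oxygen contact comes next on the board. Here the same two places give C2-O8 measuring 1.37 Å at the product end of the path and C2-O8 measuring 1.77 Å at the transition state. The forecast of 1.95 Å for C2-O8 is 0.18 Å longer than the calculated value.

Lengths are one measure, and we want a second. By bond order is meant the Wiberg bond order in the IAO basis, by charge the IAO charge, at B3LYP-D3(BJ)/def2-SVP. The bond order of C2-O8 at the transition state, 0.45, is larger than that of C6-C1, 0.28. The other two bonds on our list stand at a bond order of 1.36 for C6-C2 at the transition state and a bond order of 1.44 for C1-O8.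

That leaves the question of where the saddle lies on the path. Along the path the bonds change in one stage. C6-C1 stands at 28% of its change in bond order at the transition state, and C2-O8 stands at 42% of its change in bond order. On average the two forming bonds stand at 35% of their change in bond order. The blind forecast that the transition state would be early holds: this is an early transition state.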